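The forecaster could see two drawn reactants, `[H]/[N:7]=[CH:9]\N` and `O[C:5]1([OH:6])C[CH2:8]1`, the single product `N[CH:9]([NH2:7])[CH2:8]C[C:5](O)=[O:6]`, and the list of bonds that change. It could see no geometry of the saddle point and no energy. The drawings themselves say this. C5 sits in a three-membered ring with C8 and bears two hydroxyl groups, one of which is O6 with H6. In the other reactant N7 is doubly bonded to C9, and C9 bears an amino group. Between reactants and product, C9-C8 forms, N7-H6 forms, C8-C5 breaks and O6-H6 breaks. In the product C5 is the carbon of a carboxylic acid group, and C9 carries two amino groups. The reacting atoms form a ring of six atoms at the transition state.

From these drawings the forecaster reasoned toward a barrier by weighing two sets of arguments. It argued that breaking a carbon-carbon bond should cost energy, that the amino group on C9 should make this carbon a poor partner for attack, and that neutral species would find no help for separating charge. Against this, the forecaster judged N7 to be basic, and it thought that an attractive contact between the two reactants would bring the barrier down somewhat. For the geometry, the forecaster expected H6 to be substantially handed over to N7, with O6-H6 stretched accordingly. It expected C9-C8 to be long at that point. The forecaster thought that the reaction should release much energy, since the small ring opens and an acid group appears. It concluded that the heavy atoms would look like the reactants, and it guessed an early transition state.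

Bond orders (Wiberg, IAO basis) and IAO charges are ours, at B3LYP-D3(BJ)/def2-SVP on the geometries of the RGD1 data set. The saddle point and the energies are that set's own: electronic energies at B3LYP-D3/TZVP in the gas phase, each side as the set optimised it, each molecule on its own. The set assigned the saddle point to this reaction with a trained classifier, and it reports no path followed from it at a DFT level.

The geometry of the saddle point comes before the energies. For the new carbon-carbon contact the optimised structure has C9-C8 measuring 2.49 Å at the transition state; the forecast of 2.30 Å for C9-C8 came out 0.19 Å too short. The hydroxyl bond that gives up H6 appears as O6-H6 measuring 1.55 Å. Here the forecast of 1.35 Å for O6-H6 came out 0.20 Å too short. The two remaining bonds complete the picture, with N7-H6 measuring 1.08 Å and C8-C5 measuring 1.82 Å.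

The bond orders say how much of each change is present in this one structure. On the hydrogen: O6-H6 stands at 79% of its change in bond order, and N7-H6 stands at 77% of its change in bond order. On the carbon skeleton: C8-C5 stands at 42% of its change in bond order, and C9-C8 stands at 22% of its change in bond order. Over all four, on average the four forming and breaking bonds stand at 55% of their change in bond order. As to the position of the saddle point, the blind forecast that the transition state would be early does not hold: this is a central transition state.

The energies remain. The calculation gives a reaction energy that comes to -49.7 kcal/mol. The way back meets a reverse barrier above the product that comes to 65.6 kcal/mol. In the forward direction the data set has a barrier of 15.9 kcal/mol above the separate reactants; the blind forecast of 28.0 kcal/mol for the barrier came out 12.1 kcal/mol too high.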